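Start from the drawing, with what sits at the reacting atoms: `[CH:5]#[N+:8][NH-:4].c1csc([CH:1]=[O:6])c1>>c1csc([C@@H:1]2[NH:4][N:8]=[CH:5][O:6]2)c1`. The step drawn here, read from left to right, is a 1,3-dipolar cycloaddition of a nitrile imine to a carbonyl group. In the three-atom chain of the nitrile imine, C5 carries one hydrogen and is triple-bonded to N8, which bears the formal plus charge, while N4 carries one hydrogen and the formal minus charge. The other molecule is an aldehyde: C1 is the carbonyl carbon, double-bonded to O6, with one hydrogen and a thiophene ring on it, attached through the ring carbon next to sulfur. Two bonds form, C5-O6 and N4-C1. O6-C1 drops to a single bond. C5-N8 is drawn triple on the left and double on the right. The product's five-membered ring runs C1, N4, N8, C5, O6 and carries no formal charges. C1 is a stereocentre in the product, drawn with one defined configuration, and bears hydrogen, the thiophene ring, N4 and O6. Barriers are heights above the separated molecules; barriers are told in electronic energy, at B3LYP-D3(BJ)/def2-SVP; nothing was optimised in a solvent model: the gas-phase geometries are kept, and the energy in such a model is computed on them as they are. The barrier of this step is 6.2 kcal/mol in the gas phase, 9.5 kcal/mol in a conductor-like polarizable continuum model of acetonitrile; the shift with the change of medium is +3.3 kcal/mol. Taking the 60 counted steps of the class together, the shifts centre on a median of +2.9 kcal/mol, with eight of ten inside +1.7 kcal/mol to +4.0 kcal/mol; this step belongs to those counted and lies within that span. Turning to a further step of this class, the barrier in the conductor-like model of acetonitrile is estimated as the one in the gas phase plus 2.9 kcal/mol; that estimate has a margin of 1.2 kcal/mol, the span's greatest distance from the median; what the margin covers is the shift's spread among the counted steps, not a model's error. With this step's own numbers the rule reads 6.2 kcal/mol plus 2.9 kcal/mol, or 9.1 kcal/mol; computed in the conductor-like model of acetonitrile, the barrier is 9.5 kcal/mol, and that leaves 0.4 kcal/mol, inside the margin; without the 2.9 kcal/mol of the rule the gap is 3.3 kcal/mol.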